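Before any number is trusted, the drawing has to be read: `C[N-:6][N+:2]#[C:3]c1ccccc1.C[C:8]#[C:5]C=O>>C[n:6]1[n:2][c:3](-c2ccccc2)[c:8](C)[c:5]1C=O`. In `C[N-:6][N+:2]#[C:3]c1ccccc1` a phenyl ring sits on C3 and a methyl group sits on N6. N2 stands between those two atoms and carries the positive formal charge, while N6 carries the negative one. In `C[C:8]#[C:5]C=O` the triple bond joins C8, which bears a methyl group, to C5, which bears the aldehyde group. Two bonds must form: C3-C8 and N6-C5. The product `Cc1c(-c2ccccc2)nn(C)c1C=O` then carries a five-membered ring.

The step drawn here, read from left to right, is a 1,3-dipolar cycloaddition of a nitrile imine to an alkyne.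

What could one expect from these structures alone? The forecaster reasoned that the aldehyde group lowered the empty orbital of the alkyne. It expected a strong interaction with the nitrile imine and a fast step from the complex. The forecaster reasoned that a triple bond and a dipole were traded for two new sigma bonds and a pyrazole ring. That trade should release an unusually large amount of energy.

So what has to be pinned down, and against which reference? What follows is electronic energy at ωB97M-V/def2-TZVP on geometries from B3LYP-D3(BJ)/def2-SVP in the gas phase, with each barrier counted from the complex of the two partners, wherever nothing else is named. The calculation finds a barrier of 10.8 kcal/mol at ωB97M-V/def2-TZVP//B3LYP-D3(BJ)/def2-SVP in the gas phase, in electronic energy, above the complex of the two partners. The blind forecast of 9.0 kcal/mol for the barrier in electronic energy above the complex of the two partners at ωB97M-V/def2-TZVP//B3LYP-D3(BJ)/def2-SVP in the gas phase lies 1.8 kcal/mol under the calculated value and counts as a hit.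

Is that number the barrier, or merely one version of it? Take zero-point energy, the plainest correction. With it the saddle point stands at a barrier of 10.9 kcal/mol at ωB97M-V/def2-TZVP//B3LYP-D3(BJ)/def2-SVP in the gas phase, in electronic energy with zero-point energy, above the complex of the two partners. Going from electronic energy to electronic energy with zero-point energy at B3LYP-D3(BJ)/def2-SVP in the gas phase moves the barrier, counted from the complex of the two partners, by 0.1 kcal/mol: the two values count as about the same.

The enthalpy of activation is the heat content of the saddle point minus that of the starting complex, with zero-point and thermal motion counted in. Here the answer is a barrier of 9.9 kcal/mol at ωB97M-V/def2-TZVP//B3LYP-D3(BJ)/def2-SVP in the gas phase, in enthalpy, above the complex of the two partners. Going from electronic energy to enthalpy at B3LYP-D3(BJ)/def2-SVP in the gas phase moves the barrier, counted from the complex of the two partners, by 0.9 kcal/mol: the two values count as about the same.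

What does free energy make of it? The harmonic treatment yields a barrier of 12.6 kcal/mol at ωB97M-V/def2-TZVP//B3LYP-D3(BJ)/def2-SVP in the gas phase, in free energy (harmonic, 1 atm), above the complex of the two partners. Going from electronic energy to free energy (harmonic, 1 atm) at B3LYP-D3(BJ)/def2-SVP in the gas phase raises the barrier, counted from the complex of the two partners, by 1.8 kcal/mol.

How much hangs on the low modes? Treating them after Grimme yields a barrier of 12.0 kcal/mol at ωB97M-V/def2-TZVP//B3LYP-D3(BJ)/def2-SVP in the gas phase, in free energy (low modes after Grimme, 1 atm), above the complex of the two partners. Going from electronic energy to free energy (low modes after Grimme, 1 atm) at B3LYP-D3(BJ)/def2-SVP in the gas phase raises the barrier, counted from the complex of the two partners, by 1.2 kcal/mol.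

And the standard state? The molar convention brings a barrier of 12.6 kcal/mol at ωB97M-V/def2-TZVP//B3LYP-D3(BJ)/def2-SVP in the gas phase, in free energy (harmonic, 1 M), above the complex of the two partners, and with the Grimme low modes it brings a barrier of 12.0 kcal/mol at ωB97M-V/def2-TZVP//B3LYP-D3(BJ)/def2-SVP in the gas phase, in free energy (low modes after Grimme, 1 M), above the complex of the two partners.

A sceptic still has to ask what the method contributes, with the geometries left alone. With the saddle point and the minima on both sides kept as optimised at B3LYP-D3(BJ)/def2-SVP, the barrier in electronic energy above the complex of the two partners in the gas phase comes to 9.4 kcal/mol at B3LYP-D3(BJ)/def2-SVP, 11.8 kcal/mol at M06-2X/def2-TZVP, 11.7 kcal/mol at ωB97X-D/def2-TZVP and 10.8 kcal/mol at ωB97M-V/def2-TZVP. Set against B3LYP-D3(BJ)/def2-SVP, M06-2X/def2-TZVP//B3LYP-D3(BJ)/def2-SVP raises the barrier, counted from the complex of the two partners, by 2.4 kcal/mol; both barriers are in electronic energy in the gas phase. Set against B3LYP-D3(BJ)/def2-SVP, ωB97X-D/def2-TZVP//B3LYP-D3(BJ)/def2-SVP raises the barrier, counted from the complex of the two partners, by 2.3 kcal/mol; both barriers are in electronic energy in the gas phase.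

Where, then, does the step lead? The path closes with a reaction energy of -103.2 kcal/mol at B3LYP-D3(BJ)/def2-SVP in the gas phase, in electronic energy, between the minima at the two ends of the path. The calculation reports a reaction energy of -107.4 kcal/mol at ωB97M-V/def2-TZVP//B3LYP-D3(BJ)/def2-SVP in the gas phase, in electronic energy, between the minima at the two ends of the path. The blind forecast of -78.0 kcal/mol for the reaction energy in electronic energy between the minima at the two ends of the path at ωB97M-V/def2-TZVP//B3LYP-D3(BJ)/def2-SVP in the gas phase lies 29.4 kcal/mol over the calculated value.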